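The bonds to make and break come straight out of `CN1[CH2:5][C:8](Br)=[C:4](C)[CH2:1]1>>Cn1[cH:5][c:8](Br)[c:4](C)[cH:1]1.[H][H]`. As drawn, from left to right, this step is a loss of dihydrogen from a five-membered ring (a 1,4-elimination across the ring). The new bond is H5-H1, which stands on the product side as the dihydrogen molecule. Gone from the left side are H5-C5 and C1-H1. The left side is one neutral molecule, a five-membered ring of four carbons and one nitrogen, with C8-C4 drawn as its one double bond. The right side is two molecules: dihydrogen and a substituted pyrrole. C5 and C1 each carry two hydrogens on the left and one on the right. Both are ring carbons bonded to the nitrogen, which bears a methyl group. Bromine sits on C8 and a methyl group on C4. Written with alternating bonds, the pyrrole ring has C5-C8 and C4-C1 as its double bonds. Each of these gains double-bond character, and C8-C4 drops to a single bond. Everything here is at B3LYP-D3(BJ)/def2-SVP in the gas phase, the geometries and harmonic frequencies too; the class is one in which one molecule becomes two; the two reaction energies told here are taken between the separate, relaxed molecules of the two sides, as the product side's energy less the reactant side's. The electronic reaction energy of this step, 7.7 kcal/mol, becomes 0.0 kcal/mol with zero-point energy: the correction amounts to -7.7 kcal/mol. Zero-point energy is what vibrations hold even at absolute zero; where one molecule splits, some of its vibrations turn into translation and rotation of the two parts, which takes from the product side's zero-point energy. Over all 8,144 computed steps in which one molecule becomes two, whatever their class, none larger than 24 non-hydrogen atoms, the correction has a median of -3.8 kcal/mol, and four in five lie between -5.0 kcal/mol and -2.4 kcal/mol; for any such step of a class not counted here: take 3.8 kcal/mol off its electronic reaction energy; margin 1.4 kcal/mol. In this class by itself 210 steps are counted: a median correction of -7.7 kcal/mol, with four in five from -8.9 kcal/mol to -7.6 kcal/mol; this step lies inside that range. On a further step of the class the estimate of the reaction energy with zero-point energy is its electronic reaction energy less 7.7 kcal/mol, give or take 1.2 kcal/mol, as far as that range reaches from the median; a margin here is on the correction alone, not on the reaction energy's own accuracy. Worked on this step, the rule by the count of molecules gives 3.9 kcal/mol; computed: 0.0 kcal/mol; 3.9 kcal/mol apart, outside the count's margin of 1.4 kcal/mol. With the class's median, 7.7 kcal/mol less 7.7 kcal/mol, the estimate for this step, 0.0 kcal/mol, meets the computed value to the tenth; of the two the class's rule lands nearer.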